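`C=C/[CH:1]=[CH:3]\[CH:9]=[CH:2]/[CH2:5]c1ccc(F)cc1>>C=C[CH2:1]/[CH:3]=[CH:9]\[CH:2]=[CH:5]\c1ccc(F)cc1`

`C=C/[CH:1]=[CH:3]\[CH:9]=[CH:2]/[CH2:5]C(F)(F)F>>C=C[CH2:1]/[CH:3]=[CH:9]\[CH:2]=[CH:5]\C(F)(F)F`

The two reactions shown share their class: either one, taken from left to right as drawn, is a [1,5]-sigmatropic hydrogen shift.

One group separates the two reactions: the 4-fluorophenyl member has a 4-fluorophenyl group on C5, and the trifluoromethyl member has a trifluoromethyl group there. The left-hand side of each is an open chain with three carbon-carbon double bonds in a row: a vinyl end, then the double bond C3-C1, then the double bond C2-C9. The chain ends in C5, a saturated carbon that holds H5, a second hydrogen and the group. On the right-hand side, C1 is the saturated carbon, holding the former H5 and a second hydrogen beside the vinyl end. H5-C1 forms and H5-C5 breaks. C5-C2 rises to a double bond, and C9-C3 rises to a double bond. C2-C9 drops to a single bond, and C3-C1 drops to a single bond. The changed group stands directly on C5, an atom whose bonds change, on both sides: beside H5 on the left, on a doubly bonded carbon on the right. In the 4-fluorophenyl member the fluorine is further off, on the ring carbon opposite the one bonded to C5. In the trifluoromethyl member the three fluorines stand on the carbon bonded to C5.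

Either member's reaction energy is a difference between the reactant and the product, each at its lowest located minimum: right-hand side less left-hand side; the same structures, those optimised in the gas phase, are used in both media; two reaction energies within 1.0 kcal/mol of each other are too close to call; otherwise the more negative one is named as the lower; the reaction energies compared are electronic ones, from the single level B3LYP-D3(BJ)/def2-SVP.

The 4-fluorophenyl member's reaction energy in the gas phase amounts to 0.8 kcal/mol, the trifluoromethyl member's to 7.8 kcal/mol; the 4-fluorophenyl member's reaction energy is the lower of the two, by 7.0 kcal/mol.

In a conductor-like polarizable continuum model of toluene the reaction energy of the 4-fluorophenyl member is 0.8 kcal/mol and that of the trifluoromethyl member 8.0 kcal/mol; the difference comes to 7.2 kcal/mol, and the lower value belongs to the 4-fluorophenyl member.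

The difference, the trifluoromethyl member's reaction energy less the 4-fluorophenyl member's, is itself a reaction energy: that of a formal exchange, the trifluoromethyl member's reaction run forwards and the 4-fluorophenyl member's run backwards.

As the medium changes, the 4-fluorophenyl member's reaction energy shifts by 0.0 kcal/mol, the trifluoromethyl member's by +0.2 kcal/mol; with its sign, the difference is +7.0 kcal/mol before and +7.2 kcal/mol after the change, 0.2 kcal/mol apart.

For this class the count runs over 146 pairs, which draw on 105 reactions: the median shift of a reaction energy is 0.2 kcal/mol in size, the median change of a difference 0.2 kcal/mol; eight in ten differences change by 0.4 kcal/mol or less; a lower member is named in the gas phase in 81 pairs; in the conductor-like model of toluene that member stays lower in 71, gives way in none, and the call is too close in 10; that count includes this pair.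

If a further pair from the class is to be judged, no correction is applied: the difference in the gas phase is taken over in the conductor-like model of toluene, and eight times out of ten that misses by 0.4 kcal/mol or less; the ranking is kept in 71 of 81 ranked pairs; here the difference is no steadier than a single reaction energy, whose median shift is 0.2 kcal/mol against 0.2 kcal/mol; what is measured is the change of medium, not the error of the continuum model.

The rule, applied to this pair, misses by 0.2 kcal/mol, within the 0.4 kcal/mol allowed; the ranking is the same both times: the 4-fluorophenyl member lies lower in the gas phase and in the conductor-like model of toluene.

How often such an estimate holds was counted on some computed cases of the class; for further cases it may hold less often.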